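`[CH:3]#[N+:1][CH2-:9].c1cc([C:5]#[CH:2])ccn1`

One group changes, and only one: the group on C5. In one member it is 4-pyridyl, in the other 3-methoxyphenyl. I write the 4-pyridyl reaction down: `[CH:3]#[N+:1][CH2-:9].c1cc([C:5]#[CH:2])ccn1>>c1cc([C:5]2=[CH:2][CH:3]=[N:1][CH2:9]2)ccn1`. The 3-methoxyphenyl reaction carries the other ring: `[CH:3]#[N+:1][CH2-:9].COc1cccc([C:5]#[CH:2])c1>>COc1cccc([C:5]2=[CH:2][CH:3]=[N:1][CH2:9]2)c1`. The molecule `C#[N+][CH2-]` stands in both. In the 4-pyridyl group the ring nitrogen sits opposite the ring carbon attached to C5. In the 3-methoxyphenyl group the methoxy group sits meta to that ring carbon.

Now I read the drawing. Two bonds form: C9-C5 and C3-C2. The product holds a five-membered ring. C2-C5 is drawn triple on the left and double on the right, and so is N1-C3. The varied group therefore sits directly on a reacting atom, C5, and C2 is its neighbour. I commit to that placement and turn to the questions. What does swapping the ring do to the barrier? Does the swap reach only the bond at C5, or the bond at C2 as well? Do the two new bonds change as evenly in one member as in the other? Where does each step end?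

I need energies now. The level is ωB97M-V/def2-TZVP//B3LYP-D3(BJ)/def2-SVP in the gas phase and the energies are given in electronic energy, unless something else is named; a barrier is counted from the separated molecules. I take the barrier next. Going from the 3-methoxyphenyl member to the 4-pyridyl member lowers the barrier in electronic energy above the separated molecules at ωB97M-V/def2-TZVP//B3LYP-D3(BJ)/def2-SVP in the gas phase by 1.6 kcal/mol, from 8.8 kcal/mol to 7.2 kcal/mol.

That is the effect to look into. I go to the two saddle points. By bond order is meant the Wiberg bond order in the IAO basis, by charge the IAO charge, at B3LYP-D3(BJ)/def2-SVP. Where on the path does each one stand? The transition state is early in both members.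

I take the bonds one at a time. The bond to ask about is C9-C5, at the carbon that bears the group. Then comes C3-C2, one atom along. How far have they come, and what charge sits on C3, C9, C2 and C5? The two members are about the same in the mean share of their change in bond order that the two forming bonds have made, the charge on C3, the charge on C9, the charge on C2 and the charge on C5, all at the transition state.

I move on to what differs. How evenly do the two new bonds change in each member? The synchronicity at the transition state of the 4-pyridyl member, 0.79, is smaller than that at the transition state of the 3-methoxyphenyl member, 0.87.

Now the far end of the path, the ring product of each member. The reaction energy in electronic energy between the separate, relaxed molecules of the two sides at ωB97M-V/def2-TZVP//B3LYP-D3(BJ)/def2-SVP in the gas phase for the 3-methoxyphenyl member, -95.9 kcal/mol, and that for the 4-pyridyl member, -96.3 kcal/mol, are about the same.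

I go back to the barriers for one final check. The barrier in electronic energy above the separated molecules at B3LYP-D3(BJ)/def2-SVP in the gas phase for the 3-methoxyphenyl member, 6.1 kcal/mol, is higher than that for the 4-pyridyl member, 4.1 kcal/mol.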